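At the reactant end of the path stand two separate molecules, `N#Cc1ccc([N:6]=[N+:2]=[N-:5])cc1` and `C/[CH:4]=[CH:1]\[N+](=O)[O-]`. The first is an azide on a benzene ring, with a cyano group on the ring carbon across from it. In its chain of three nitrogens, N6 is bonded to the ring, N2 in the middle carries a formal positive charge and N5 at the end carries a formal negative charge. The other molecule is an alkene: C4 carries a methyl group, C1 carries a nitro group, and a double bond joins the two carbons. Each of these two carbons also bears one hydrogen.

Drawn with labels, the step is `N#Cc1ccc([N:6]=[N+:2]=[N-:5])cc1.C/[CH:4]=[CH:1]\[N+](=O)[O-]>>C[C@H:4]1[N:6](c2ccc(C#N)cc2)[N:2]=[N:5][C@H:1]1[N+](=O)[O-]`. Two bonds form: N6-C4 and N5-C1. C4-C1 drops to a single bond, and N6-N2 drops to a single bond as well. The product holds a ring of five atoms, running N6, N2, N5, C1, C4 and back to N6, and the formal charges on N2 and N5 are gone. All three nitrogens of the azide end up in this ring. The methyl group stays on C4, next to N6, and the nitro group stays on C1, next to N5. The cyano group stays on the benzene ring, which now hangs on N6. The step drawn here, read from left to right, is a 1,3-dipolar cycloaddition of an azide to an alkene.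

Energies and bond orders enter from here on. Unless something else is named, barriers are counted from the complex of the two partners and given in electronic energy, in the gas phase, at B3LYP-D3(BJ)/def2-SVP. Bond orders are Wiberg bond orders in the IAO basis.

How far apart are N6 and C4, and N5 and C1, at a point on the path?
27% into the stretch of the path in which the bonds change, the electronic energy at B3LYP-D3(BJ)/def2-SVP in the gas phase stands at 17.3 kcal/mol above the complex of the two partners; N6-C4 is 2.28 Å long (bond order 0.18), N5-C1 is 2.34 Å long (0.16).

How high is the barrier on this path? The calculation finds a 20.2 kcal/mol barrier in electronic energy above the complex of the two partners at B3LYP-D3(BJ)/def2-SVP in the gas phase. Right beside it stands a 23.5 kcal/mol barrier in electronic energy above the complex of the two partners at ωB97M-V/def2-TZVP//B3LYP-D3(BJ)/def2-SVP in the gas phase.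

Where does the transition state lie? The transition state is reached at 46% of the stretch of the path in which the bonds change.

How far have the two forming bonds come at that point? The two forming bonds have made 36% of their change in bond order at the transition state, on average: by that measure (under 40% early, over 60% late) it is early; where it lies on the way, in per cent of the stretch, is another measure.

Which of N6-C4 and N5-C1 has come further at the transition state? At the transition state, N6-C4 and N5-C1 are about equally far along.

And do the two bonds change together or one after the other along the path? Along the path N6-C4 and N5-C1 change together. N6-C4 has made half of its change by 56% of the stretch of the path in which the bonds change, and N5-C1 has made half of its change by 56% of that stretch.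

C4 and C1, with their new partners N6 and N5, are the atoms to watch next: 96% into the stretch of the path in which the bonds change, the electronic energy at B3LYP-D3(BJ)/def2-SVP in the gas phase stands at 7.3 kcal/mol below the complex of the two partners; N6-C4 is 1.60 Å long (bond order 0.87), N5-C1 is 1.55 Å long (0.94). The path goes on beyond the point at 96% of that stretch: the energy there is still 10.0 kcal/mol above the minimum at the product end of the path. The calculation gives a reaction energy that comes to -17.3 kcal/mol in electronic energy between the minima at the two ends of the path at B3LYP-D3(BJ)/def2-SVP in the gas phase.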